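In which two ways can `[CH:1]#[N+:3][NH-:7]` add across the double bond of `CCC/[CH:2]=[CH:9]\C`, how high is the barrier of each way, and what tells their transition states apart?

Both paths start from these two molecules and join them into one ring. The first molecule is a chain of three atoms: C1 carries one hydrogen and is triple-bonded to N3, N3 bears a formal positive charge, and N7 carries one hydrogen and a formal negative charge. The second molecule has the double bond C2-C9, with a propyl chain on C2 and a methyl group on C9. In both paths the ends of the chain, C1 and N7, each take one carbon of the double bond, and the product is a ring of five atoms: C1, N3, N7, C2 and C9. In both products C2-C9 drops to a single bond, and C1-N3 is drawn double where it was drawn triple.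

The two carbons of the double bond carry different groups, and this opens the fork: two products, which differ in which carbon goes to which end of the chain. Path 2 runs `[CH:1]#[N+:3][NH-:7].CCC/[CH:2]=[CH:9]\C>>CCC[C@@H:2]1[CH:1]=[N:3][NH:7][C@@H:9]1C`. Here C1-C2 forms and N7-C9 forms, with the propyl chain on the ring carbon next to C1 and the methyl group on the ring carbon next to N7. Path 1 runs `[CH:1]#[N+:3][NH-:7].CCC/[CH:2]=[CH:9]\C>>CCC[C@H:2]1[NH:7][N:3]=[CH:1][C@H:9]1C`. Here C1-C9 forms and N7-C2 forms, with the two groups swapped.

Three questions stand open. How far have the new bonds come at each transition state? How high is each barrier? And in what do the two transition states differ?

A definition is needed here: by bond order is meant the Wiberg bond order in the IAO basis, by charge the IAO charge, at B3LYP-D3(BJ)/def2-SVP. At the transition state of each path the reacting atoms form a ring of five atoms. Taking path 2, C1-C2 has covered 27% of the way to its product bond order at the transition state of path 2, and N7-C9 has covered 22% of the way to its product bond order. Path 1 comes next: C1-C9 has covered 27% of the way to its product bond order at the transition state of path 1, and N7-C2 has covered 21% of the way to its product bond order. As for the place of the saddle point on the path, the transition state is early in both paths.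

With both transition states described, the energies come in. Here the level is ωB97M-V/def2-TZVP//B3LYP-D3(BJ)/def2-SVP in the gas phase, energies are told in electronic energy and a barrier is measured from the separated molecules, save where something else is named. In the calculation, the barrier in electronic energy above the separated molecules at ωB97M-V/def2-TZVP//B3LYP-D3(BJ)/def2-SVP in the gas phase on path 1, 9.2 kcal/mol, and that on path 2, 9.5 kcal/mol, are about the same. Set side by side as a gap, the barrier in electronic energy above the separated molecules at ωB97M-V/def2-TZVP//B3LYP-D3(BJ)/def2-SVP in the gas phase of path 2 and that of path 1 lie 0.3 kcal/mol apart, which counts as about the same. On the verdict, path 1 and path 2 lie too close to name a winner. Each path ends in its own ring, and the energy of the overall change is the next quantity: the reaction energy in electronic energy between the separate, relaxed molecules of the two sides at ωB97M-V/def2-TZVP//B3LYP-D3(BJ)/def2-SVP in the gas phase on path 1, -68.2 kcal/mol, and that on path 2, -68.1 kcal/mol, are about the same.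

The third question is best asked atom by atom. The ends of the chain come up for comparison: the two paths are about the same in the charge on C1 and the charge on N7, all at the transition state. The carbons of the double bond change partners from one path to the other. Path 2 shows C2 with a charge of -0.15 e at the transition state of path 2, the carbon joining C1, and C9 with a charge of -0.11 e, the carbon joining N7. Path 1 shows C9 with a charge of -0.15 e at the transition state of path 1, the carbon joining C1, and C2 with a charge of -0.12 e, the carbon joining N7.

One further pair of barriers stands beside these: the barrier in electronic energy above the separated molecules at B3LYP-D3(BJ)/def2-SVP in the gas phase on path 1, 6.1 kcal/mol, and that on path 2, 6.4 kcal/mol, are about the same.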